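Read the reaction as drawn, `c1ccc(-[c:10]2[n:1][n:11][cH:6][n:4][n:9]2)nc1.C[C:8]#[CH:3]>>C[C:8]1=[CH:3][C@@:10]2(c3ccccn3)[N:1]=[N:11][C@@H:6]1[N:4]=[N:9]2`, and ask what sits at each reacting atom. As drawn, from left to right, this step is a Diels-Alder reaction of an azine with an alkyne. What does C10 carry? A pyridine ring, joined to it through the ring carbon next to the pyridine nitrogen. And C6? A hydrogen atom. These two carbons belong to the six-membered ring of the tetrazine, which runs C10, N1, N11, C6, N4, N9, and each of them has two ring nitrogens as neighbours. Now turn to propyne. Its triple bond joins C8, which bears the methyl group, to C3, which bears a hydrogen atom. Which end meets which carbon? As drawn, C3 meets the pyridine-bearing C10, and C8 meets C6. Two bonds form, C10-C3 and C6-C8. What is new in the product? You get a bicyclic skeleton: C10 and C6 are bridgeheads, linked by three bridges of two atoms each, namely C3 and C8, N1 and N11, N4 and N9. C3-C8 is drawn as a double bond, and N1-N11 and N9-N4 are drawn as double bonds too. C10-N1, C10-N9, N4-C6 and N11-C6 are drawn as single bonds. C10 now bears the pyridine ring, C3, N1 and N9, while C6 bears its hydrogen atom, C8, N4 and N11. Geometries from B3LYP-D3(BJ)/def2-SVP; on them electronic energies in the gas phase, barriers from the separated molecules. The barrier of this step: 12.1 kcal/mol at B3LYP-D3(BJ)/def2-SVP; 14.5 kcal/mol at B3LYP-D3(BJ)/def2-TZVP; the move, +2.4 kcal/mol. The moves of 182 steps computed alike in its class have the median +3.0 kcal/mol; eight of ten moves range from +2.5 kcal/mol to +4.0 kcal/mol: this step lies under the lower end of that span. For a next step computed alike expect the barrier at B3LYP-D3(BJ)/def2-TZVP within 1.0 kcal/mol of its barrier at B3LYP-D3(BJ)/def2-SVP plus the class's median: among the steps counted the allowance covered eight of ten or more. This step's own barriers, 12.1 kcal/mol at B3LYP-D3(BJ)/def2-SVP and 14.5 kcal/mol at B3LYP-D3(BJ)/def2-TZVP, differ by 2.4 kcal/mol; the sum with the median, 15.1 kcal/mol, is 0.6 kcal/mol off, within the allowance; the allowance is the longer of the span's two sides from the median, so a step beyond the end nearer the median can still lie within the allowance. The 182 steps counted include this step.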